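`C/[N+:7]([CH2-:4])=[CH:5]\C#N.COC(=O)[CH:6]=[CH2:2]>>COC(=O)[C@H:6]1[CH2:4][N:7](C)[C@@H:5](C#N)[CH2:2]1`

`C/[N+:7]([CH2-:4])=[CH:5]\C#N.CC(C)(C)[CH:6]=[CH2:2]>>CC(C)(C)[C@@H:6]1[CH2:4][N:7](C)[C@H:5](C#N)[CH2:2]1`

The two reactions shown share their class: either one, taken from left to right as drawn, is a 1,3-dipolar cycloaddition of an azomethine ylide to an alkene.

One group is swapped between the two drawings: the methoxycarbonyl member has a methoxycarbonyl group on C6 of the alkene, and the tert-butyl member has a tert-butyl group there. Each left-hand side holds two molecules. One of them is the same azomethine ylide in both reactions, with a positive charge drawn on N7, a negative charge on the methylene end C4, and a cyano group on the other end, C5. The second is the alkene, whose C2 is a plain methylene end and whose C6 carries the changed group. Each right-hand side is one molecule, a saturated five-membered ring of four carbons and one nitrogen. In both reactions the right-hand side has two bonds that the left-hand side lacks: C5-C2 and C4-C6. C2-C6 drops to a single bond. The carbon-nitrogen double bond of the ylide is also drawn single on the right, and the two formal charges are gone. Each pair of atoms bonded on the left-hand side is still bonded on the right-hand side. The changed group stands directly on C6, an atom whose bonds change: on the left it is on an alkene carbon, and on the right on the ring carbon bonded to both C2 and C4.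

One definition serves both members: right-hand side less left-hand side, taken between the separate, relaxed molecules of the two sides; reaction energies are ranked with their signs, the more negative being the lower, and not ranked at 1.0 kcal/mol or less apart; reactants and products keep the structures optimised at B3LYP-D3(BJ)/def2-SVP, at whichever level their energy is computed; neither the kind of energy nor the medium changes: each number is an electronic reaction energy in the gas phase.

At M06-2X/def2-TZVP, -58.9 kcal/mol is computed as the reaction energy of the methoxycarbonyl member, -60.8 kcal/mol as that of the tert-butyl member: a difference of 1.9 kcal/mol, and the tert-butyl member lies lower.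

At ωB97M-V/def2-TZVP the reaction energy of the methoxycarbonyl member is -63.5 kcal/mol and that of the tert-butyl member -65.5 kcal/mol; the difference comes to 2.0 kcal/mol, and the lower value belongs to the tert-butyl member.

Run the tert-butyl member's reaction forwards and the methoxycarbonyl member's backwards, on paper: the energy of that exchange is the tert-butyl member's reaction energy less the methoxycarbonyl member's.

The shifts from M06-2X/def2-TZVP to ωB97M-V/def2-TZVP are -4.6 kcal/mol (the methoxycarbonyl member) and -4.7 kcal/mol (the tert-butyl member); with its sign, the difference is -1.9 kcal/mol before and -2.0 kcal/mol after the change, 0.1 kcal/mol apart.

For 381 pairs from 354 reactions of the class, a reaction energy shifts by 4.5 kcal/mol in the median, a difference by 0.3 kcal/mol (sizes only); eight in ten differences change by 0.7 kcal/mol at most; 293 pairs can be ranked at M06-2X/def2-TZVP, and at ωB97M-V/def2-TZVP the ranking is unchanged in 272, reversed in none and lost, as too close, in 21; that count includes this pair.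

Given a further pair from this class, the difference at M06-2X/def2-TZVP serves as the estimate at ωB97M-V/def2-TZVP, to within 0.7 kcal/mol eight times out of ten; of the 293 ranked pairs the ranking survives in 272; one reaction energy alone shifts by 4.5 kcal/mol in the median, at least double the 0.3 kcal/mol of a difference; the 0.7 kcal/mol reflects how the differences scatter, not how accurate either level is.

In this pair the difference changes by 0.1 kcal/mol, within the rule's 0.7 kcal/mol; the tert-butyl member stays the lower member, at M06-2X/def2-TZVP and at ωB97M-V/def2-TZVP.

How often such an estimate holds was counted on some computed cases of the class; for further cases it may hold less often.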